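Exam question: for the reaction `C=CC[N+:8](=[CH2:1])[O-:5].CN(C)C(=O)[CH:6]=[CH2:9]>>C=CC[N:8]1[CH2:1][C@@H:6](C(=O)N(C)C)[CH2:9][O:5]1`, trace the path from the two partners toward the ring, and state where the transition state lies and how the two new bonds change relative to each other.

The ring in which the bonds change has five atoms: C1, N8 and O5 of `C=CC[N+:8](=[CH2:1])[O-:5]`, and C6 and C9 of `[CH2:9]=[CH:6]C(=O)N(C)C`. N8 carries the allyl group and a formal positive charge. It is double-bonded to the methylene carbon C1 and single-bonded to O5, which carries a formal negative charge. C1 and O5 are the two ends of this three-atom unit, with N8 in the middle. In the other partner, C6 holds the dimethylcarbamoyl group and is double-bonded to the methylene end C9. C1 meets C6, and O5 meets C9. Two bonds form, C1-C6 and O5-C9. C1-N8 drops to a single bond, and so does C6-C9. The drawn product is a ring of N8, C1, C6, C9 and O5, with the allyl group on N8 and the dimethylcarbamoyl group on C6. The double bond of the allyl group stands unchanged on both sides of the arrow. The transition state treated here is exo, with the dimethylcarbamoyl group as the reference group, and has that group's carbonyl s-trans to the reacting C6-C9 double bond.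

The step drawn here, read from left to right, is a 1,3-dipolar cycloaddition of a nitrone to an alkene.

Here the level is B3LYP-D3(BJ)/def2-SVP in the gas phase, energies are told in electronic energy and a barrier is measured from the complex of the two partners, save where something else is named. Throughout, by bond order is meant the Wiberg bond order in the IAO basis.

Look at the atom pairs C1 and C6, and O5 and C9: the point at 3% of the stretch of the path in which the bonds change has an electronic energy at B3LYP-D3(BJ)/def2-SVP in the gas phase of 2.3 kcal/mol above the complex of the two partners, with 2.78 Å for C1-C6 (bond order 0.05), 2.58 Å for O5-C9 (0.07).

Where does the transition state lie? The transition state lies at 52% of the stretch of the path in which the bonds change.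

How high is the climb to it? The calculation gives an 11.0 kcal/mol barrier at B3LYP-D3(BJ)/def2-SVP in the gas phase, in electronic energy, above the complex of the two partners. Beside it stands a 14.3 kcal/mol barrier at ωB97M-V/def2-TZVP//B3LYP-D3(BJ)/def2-SVP in the gas phase, in electronic energy, above the complex of the two partners.

How far have the two forming bonds come at the transition state? At the transition state the two forming bonds stand, on average, at 39% of their change in bond order; under 40% counts as early and over 60% as late, so it is early; the per cent of the stretch measures something else, the place on the way.

Which of the two new bonds has come further at that point? At the transition state, O5-C9 and C1-C6 are about equally far along.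

Do C1-C6 and O5-C9 change together or one after the other? Along the path C1-C6 and O5-C9 change together. Bond by bond, C1-C6 has made half of its change by 59% of the stretch of the path in which the bonds change, and O5-C9 has made half of its change by 60% of that stretch. The path has a single stage.

Look again at C1-C6 and O5-C9: the point at 74% of the stretch of the path in which the bonds change has an electronic energy at B3LYP-D3(BJ)/def2-SVP in the gas phase of 3.5 kcal/mol above the complex of the two partners, with 1.91 Å for C1-C6 (bond order 0.71), 1.85 Å for O5-C9 (0.66).

The path goes on beyond the point at 74% of that stretch: the energy there is still 27.8 kcal/mol above the minimum at the product end of the path. The step has a reaction energy of -24.3 kcal/mol at B3LYP-D3(BJ)/def2-SVP in the gas phase, in electronic energy, between the minima at the two ends of the path.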